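Let us begin with the groups in `C/[CH:1]=[CH:2]\[CH2:6][O:3]/[CH:7]=[CH:5]/Cc1ccccc1`: a methyl group sits on C1 and a benzyl group sits on C5. Next to C1 stands C2, and C2 is joined to the methylene carbon C6. Next to C5 stands C7, and O3 links C7 to C6. The other side of the board is `C[C@@H:1]([CH:2]=[CH2:6])[C@@H:5](Cc1ccccc1)[CH:7]=[O:3]`, an aldehyde in which C7 carries O3 and in which C2 and C6 end as a vinyl group.

Reading the two sides against each other, C5-C1 forms and O3-C6 breaks. C7-O3 rises to a double bond and C6-C2 rises to a double bond. C5-C7 drops to a single bond and C2-C1 drops to a single bond. The chain from C1 through C2, C6, O3 and C7 to C5 holds six atoms, and C5-C1 joins its two ends.

As drawn, from left to right, this step is a Claisen-type [3,3]-sigmatropic rearrangement of an allyl vinyl or allyl aryl ether, sulfide or amine.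

The forecaster reasoned that the allylic carbon-oxygen bond would be the weak link. It expected O3-C6 to change before C5-C1 along the path. The forecaster pictured the breaking bond as advanced and the forming bond as lagging. It concluded that the transition state would be central, neither reactant-like nor product-like. The forecaster expected one stage through one transition state because two bonds would change in a single smooth passage. The forecaster reasoned that the methyl and benzyl groups would raise the barrier slightly. It reasoned that a boat arrangement would sit higher than a chair for the same system.

Now we walk the path. Unless the sentence names something else, read every energy as electronic energy at B3LYP-D3(BJ)/def2-SVP in the gas phase and every barrier as measured from the minimum at the reactant end of the path. This step's numbers are for its boat transition state. Charges are IAO charges and bond orders are Wiberg bond orders in the IAO basis. Let us keep our eyes on C5-C1 and O3-C6. The point at 3% of the stretch of the path in which the bonds change has an electronic energy at B3LYP-D3(BJ)/def2-SVP in the gas phase of 16.6 kcal/mol above the minimum at the reactant end of the path, with 2.82 Å for C5-C1 (bond order 0.02), 1.55 Å for O3-C6 (0.83).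

Where does the transition state lie? The transition state comes at 40% of the stretch of the path in which the bonds change. The blind forecast that the transition state would be central holds: early or late is judged here by the bond orders: on average the two forming and breaking bonds have come 46% of their way at the transition state (early under 40%, late over 60%), which makes it central; the place on the way, in per cent of the stretch, is a second measure.

Do C5-C1 and O3-C6 change together or one after the other? The blind forecast that O3-C6 would change before C5-C1 along the path holds: along the path C5-C1 lags behind O3-C6. Counting along the path, O3-C6 is half changed at 30% of the stretch of the path in which the bonds change, and C5-C1 is half changed at 59% of that stretch.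

How high is the pass? The calculation arrives at a barrier of 37.6 kcal/mol at ωB97M-V/def2-TZVP//B3LYP-D3(BJ)/def2-SVP in the gas phase, in electronic energy, above the minimum at the reactant end of the path. Our path's own figure is a barrier of 30.7 kcal/mol at B3LYP-D3(BJ)/def2-SVP in the gas phase, in electronic energy, above the minimum at the reactant end of the path. The blind forecast of 35.0 kcal/mol for the barrier in electronic energy above the minimum at the reactant end of the path at B3LYP-D3(BJ)/def2-SVP in the gas phase lies 4.3 kcal/mol over the calculated value.

How many stages does the path run through? The blind forecast that the path would run in one stage holds: the path has a single stage.

We look once more at C5-C1 and O3-C6. The point at 99% of the stretch of the path in which the bonds change has an electronic energy at B3LYP-D3(BJ)/def2-SVP in the gas phase of 5.1 kcal/mol above the minimum at the reactant end of the path, with 1.73 Å for C5-C1 (bond order 0.87), 2.57 Å for O3-C6 (0.02). At 99% of that stretch the path is not yet at its end: the energy there lies 15.6 kcal/mol above the minimum at the product end of the path. The whole step has a reaction energy of -10.5 kcal/mol at B3LYP-D3(BJ)/def2-SVP in the gas phase, in electronic energy, between the minima at the two ends of the path.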